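Acetoxymethyl member: `C1C[C:4](=[CH2:2])[C:9]1=[CH2:3].CC(=O)OC[CH:8]=[O:6]>>CC(=O)OC[C@@H:8]1[CH2:3][C:9]2=[C:4](CC2)[CH2:2][O:6]1`

Cyclobutyl member: `C1C[C:4](=[CH2:2])[C:9]1=[CH2:3].C1CC([CH:8]=[O:6])C1>>C1CC([C@H:8]2[CH2:3][C:9]3=[C:4](CC3)[CH2:2][O:6]2)C1`

The pair shown is made of two reactions of a single class: each time, from left to right as drawn, a hetero-Diels-Alder reaction of a diene with a heterodienophile.

Single change between the two: the group on C8, acetoxymethyl in the acetoxymethyl member, cyclobutyl in the cyclobutyl member. Left-hand side of each: the diene, a four-membered ring whose neighbouring carbons C4 and C9 carry exocyclic methylene carbons, C2 on C4 and C3 on C9, plus an aldehyde with its carbon-oxygen double bond between C8 and O6. Right-hand side of each: one molecule, with a six-membered ring of O6, C2, C4, C9, C3 and C8 fused at C4-C9 to the diene's four-membered ring. Two bonds are new on the right: C3-C8 forms and C2-O6 forms. Three double bonds are gone: C8-O6 drops to a single bond, C3-C9 drops to a single bond, and C4-C2 drops to a single bond. C9-C4 rises to a double bond. The changed group sits directly on C8, an atom whose bonds change, on each side. On the left, C8 is the aldehyde carbon; on the right, it is a ring carbon between O6 and C3. The acetoxymethyl group reaches C8 through its methylene carbon, the cyclobutyl group through a ring carbon.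

The reaction energies compared are electronic ones, for the gas phase; structures are not part of the comparison: reactants and products are those optimised at B3LYP-D3(BJ)/def2-SVP for both levels; a reaction energy is, for both members, the difference between the separate, relaxed molecules of the two sides, left-hand side subtracted from right-hand side; a difference of 1.0 kcal/mol or less is too close to call; above that, the lower reaction energy is the more negative or less positive one.

At B3LYP-D3(BJ)/def2-SVP the reaction energy of the acetoxymethyl member is -24.4 kcal/mol and that of the cyclobutyl member -23.5 kcal/mol: a difference of 0.9 kcal/mol, too close to call.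

The acetoxymethyl member's reaction energy at B3LYP-D3(BJ)/def2-TZVP amounts to -16.8 kcal/mol, the cyclobutyl member's to -15.6 kcal/mol; the acetoxymethyl member's reaction energy is the lower of the two, by 1.2 kcal/mol.

On paper, the cyclobutyl member's reaction forwards and the acetoxymethyl member's backwards add up to an exchange, whose energy is the cyclobutyl member's reaction energy less the acetoxymethyl member's.

The step from B3LYP-D3(BJ)/def2-SVP to B3LYP-D3(BJ)/def2-TZVP changes the reaction energy of the acetoxymethyl member by +7.6 kcal/mol and that of the cyclobutyl member by +7.9 kcal/mol; that takes the difference from +0.9 kcal/mol to +1.2 kcal/mol: a change of 0.3 kcal/mol.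

For this class the count runs over 1,499 pairs, which draw on 1,358 reactions: one reaction energy shifts by 7.2 kcal/mol and a pair's difference by 0.5 kcal/mol (median sizes); in eight pairs out of ten the difference changes by 1.1 kcal/mol at most; for the 1,075 pairs that can be ranked at B3LYP-D3(BJ)/def2-SVP, the ranking at B3LYP-D3(BJ)/def2-TZVP is the same in 990, reversed in 3 and too close to call in 82; this pair is one of the pairs counted for the class.

If a pair is a new one of this class, the difference at B3LYP-D3(BJ)/def2-TZVP can be put equal to the one at B3LYP-D3(BJ)/def2-SVP, a rule that is off by 1.1 kcal/mol or less eight times out of ten; the ranking is kept in 990 of 1,075 ranked pairs; one reaction energy alone shifts by 7.2 kcal/mol in the median, at least double the 0.5 kcal/mol of a difference; the 1.1 kcal/mol reflects how the differences scatter, not how accurate either level is.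

Carried over unchanged, this pair's difference would be off by 0.3 kcal/mol, within the 1.1 kcal/mol allowed; at B3LYP-D3(BJ)/def2-SVP no lower member can be named, while at B3LYP-D3(BJ)/def2-TZVP the acetoxymethyl member lies lower.

How often such an estimate holds was counted on some computed cases of the class; for further cases it may hold less often.

With the geometries unchanged, a better level, ωB97M-V/def2-TZVP, gives reaction energies of -24.2 kcal/mol for the acetoxymethyl member and -24.1 kcal/mol for the cyclobutyl member. By those values the two reaction energies are too close to rank.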